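Start with the two molecules as drawn. The diene `CC(=O)O[C:3]([CH:9]=[CH2:5])=[CH2:8]` carries an acetoxy group on C3, one of its two inner carbons; the other inner carbon, C9, bears only hydrogen, and both ends, C5 and C8, are plain methylene groups. The partner `O=C[C:7](Cl)=[CH2:1]` has a double bond between C7 and C1. C7 holds both a chlorine atom and an aldehyde group, while C1 is an unsubstituted methylene end.

The product `CC(=O)O[C:3]1=[CH:9][CH2:5][C@@:7](Cl)(C=O)[CH2:1][CH2:8]1` tells which ends meet. C5-C7 forms and C8-C1 forms, so the carbon with chlorine and the aldehyde group is joined to the diene end next to C9, and the methylene C1 is joined to the diene end next to the acetoxy-bearing C3. C5-C9, C3-C8 and C7-C1 each drop to a single bond, and C9-C3 rises to a double bond. The result as drawn is a cyclohexene in which the acetoxy group sits on the remaining double bond and C7 has become a carbon with four different neighbours. At the saddle point the reacting atoms form a ring of six atoms, with the diene s-cis and the approach exo.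

The saddle point and the minima on both sides were optimised at B3LYP-D3(BJ)/def2-SVP; every other level is a single point on those geometries. For somebody planning this cycloaddition two things are open. How high is the barrier at each of these levels? How much energy does ring closure release at each of them?

A word on conventions comes before any energy: what follows is electronic energy at B3LYP-D3(BJ)/def2-SVP in the gas phase wherever nothing else is named, with each barrier counted from the separated molecules. For the barrier of this step, on the geometries optimised at B3LYP-D3(BJ)/def2-SVP, the saddle point's and those of the minima on both sides, the barrier in electronic energy above the separated molecules in the gas phase comes to 6.6 kcal/mol at B3LYP-D3(BJ)/def2-SVP, 16.6 kcal/mol at B3LYP/def2-SVP, 11.5 kcal/mol at M06-2X/6-311+G(d,p), 10.6 kcal/mol at M06-2X/6-31G(d), 13.4 kcal/mol at M06-2X/def2-TZVP and 13.0 kcal/mol at ωB97X-D/6-311+G(d,p).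

Now the reaction energies, in the same order of levels. The geometry's own level yields a -48.7 kcal/mol reaction energy in electronic energy between the separate, relaxed molecules of the two sides at B3LYP-D3(BJ)/def2-SVP in the gas phase. Next comes a -40.3 kcal/mol reaction energy in electronic energy between the separate, relaxed molecules of the two sides at B3LYP/def2-SVP//B3LYP-D3(BJ)/def2-SVP in the gas phase. The three levels built on the next functional follow, beginning with a -50.5 kcal/mol reaction energy in electronic energy between the separate, relaxed molecules of the two sides at M06-2X/6-311+G(d,p)//B3LYP-D3(BJ)/def2-SVP in the gas phase. Its second basis set returns a -54.0 kcal/mol reaction energy in electronic energy between the separate, relaxed molecules of the two sides at M06-2X/6-31G(d)//B3LYP-D3(BJ)/def2-SVP in the gas phase. Its third returns a -47.6 kcal/mol reaction energy in electronic energy between the separate, relaxed molecules of the two sides at M06-2X/def2-TZVP//B3LYP-D3(BJ)/def2-SVP in the gas phase. The remaining level has a -50.8 kcal/mol reaction energy in electronic energy between the separate, relaxed molecules of the two sides at ωB97X-D/6-311+G(d,p)//B3LYP-D3(BJ)/def2-SVP in the gas phase.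

What remains is how each barrier stands against that of the geometry's own level. Set against B3LYP-D3(BJ)/def2-SVP, B3LYP/def2-SVP//B3LYP-D3(BJ)/def2-SVP raises the barrier, counted from the separated molecules, by 10.0 kcal/mol, both in electronic energy in the gas phase. Set against B3LYP-D3(BJ)/def2-SVP, M06-2X/6-311+G(d,p)//B3LYP-D3(BJ)/def2-SVP raises the barrier, counted from the separated molecules, by 4.9 kcal/mol, both in electronic energy in the gas phase. Set against B3LYP-D3(BJ)/def2-SVP, M06-2X/6-31G(d)//B3LYP-D3(BJ)/def2-SVP raises the barrier, counted from the separated molecules, by 4.0 kcal/mol, both in electronic energy in the gas phase. Set against B3LYP-D3(BJ)/def2-SVP, M06-2X/def2-TZVP//B3LYP-D3(BJ)/def2-SVP raises the barrier, counted from the separated molecules, by 6.8 kcal/mol, both in electronic energy in the gas phase. Set against B3LYP-D3(BJ)/def2-SVP, ωB97X-D/6-311+G(d,p)//B3LYP-D3(BJ)/def2-SVP raises the barrier, counted from the separated molecules, by 6.4 kcal/mol, both in electronic energy in the gas phase.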